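Let us put the ring of reacting atoms on the board, and with it the whole reaction as drawn: `CC[C:7]#[N+:8][O-:4].CCOC(=O)[C:1]#[CH:5]>>CCOC(=O)[c:1]1[o:4][n:8][c:7](CC)[cH:5]1`. As drawn, from left to right, this step is a 1,3-dipolar cycloaddition of a nitrile oxide to an alkyne. At the saddle point the reacting atoms form a ring of five atoms, and we can walk round it by label: C7, N8, O4, C1, C5. Three of these come from the first molecule, where C7 carries the ethyl group and O4 stands at the far end of the chain through N8. The other two come from the second molecule, where C1 carries the ester group and C5 carries a hydrogen. Two bonds form, C7-C5 and O4-C1. In the product, then, the ester group stands on C1, next to O4, and the ethyl group stays on C7.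

We find the saddle point and the minima on both sides by optimisation at B3LYP-D3(BJ)/def2-SVP in the gas phase. Those structures stay on the board from here on, and B3LYP-D3(BJ)/6-31G(d), B3LYP-D3(BJ)/def2-TZVP and M06-2X/6-311+G(d,p) each enter as single points on them. So what number does each level give for this saddle point? And what separates that number from the one at the geometry's own level?

For the energies, energies are given in electronic energy at B3LYP-D3(BJ)/def2-SVP in the gas phase and a barrier is counted from the separated molecules, unless something else is named. We take the shifts before the barriers, one basis set after another, with the other functional at the end of the line.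

Starting with the first name on our list, in electronic energy in the gas phase, the change from B3LYP-D3(BJ)/def2-SVP to B3LYP-D3(BJ)/6-31G(d)//B3LYP-D3(BJ)/def2-SVP lowers the barrier, counted from the separated molecules, by 1.3 kcal/mol. Next in line, in electronic energy in the gas phase, the change from B3LYP-D3(BJ)/def2-SVP to B3LYP-D3(BJ)/def2-TZVP//B3LYP-D3(BJ)/def2-SVP raises the barrier, counted from the separated molecules, by 2.7 kcal/mol. At the end of the line, in electronic energy in the gas phase, the change from B3LYP-D3(BJ)/def2-SVP to M06-2X/6-311+G(d,p)//B3LYP-D3(BJ)/def2-SVP raises the barrier, counted from the separated molecules, by 6.1 kcal/mol.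

Now the barriers themselves, in the same order, with the geometry's own level in front. Keeping the structures of the saddle point and of the minima on both sides as B3LYP-D3(BJ)/def2-SVP gave them, the barrier in electronic energy above the separated molecules in the gas phase is 7.5 kcal/mol at B3LYP-D3(BJ)/def2-SVP, 6.2 kcal/mol at B3LYP-D3(BJ)/6-31G(d), 10.2 kcal/mol at B3LYP-D3(BJ)/def2-TZVP and 13.6 kcal/mol at M06-2X/6-311+G(d,p).

We turn to the two ends of the path, the product against the reactants. What does each level give for the whole step? In the same order, we write down a reaction energy of -84.5 kcal/mol at B3LYP-D3(BJ)/def2-SVP in the gas phase, in electronic energy, between the separate, relaxed molecules of the two sides, and beside it a reaction energy of -87.8 kcal/mol at B3LYP-D3(BJ)/6-31G(d)//B3LYP-D3(BJ)/def2-SVP in the gas phase, in electronic energy, between the separate, relaxed molecules of the two sides. The remaining two entries on the board are a reaction energy of -78.3 kcal/mol at B3LYP-D3(BJ)/def2-TZVP//B3LYP-D3(BJ)/def2-SVP in the gas phase, in electronic energy, between the separate, relaxed molecules of the two sides and a reaction energy of -83.9 kcal/mol at M06-2X/6-311+G(d,p)//B3LYP-D3(BJ)/def2-SVP in the gas phase, in electronic energy, between the separate, relaxed molecules of the two sides.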